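Take this reaction, and keep your eye on the labelled atoms: `[H]/N=C\[C:6](=O)[O:1][CH2:7][CH2:9]O>>[O:1]=[CH2:7].[H]/N=C\[C:6](=O)[CH2:9]O`. What changes in this step is this: a carbon-carbon bond forms, a carbon-carbon bond breaks, a carbon-oxygen bond breaks and a carbon-oxygen single bond becomes a double bond; the class of this step holds steps that start from one molecule, taken from two public data sets and computed anew, that share one pattern of such changes with it. Membership goes by the changing bonds and by which of them share an atom, not by what else the molecule bears; the largest member has 10 non-hydrogen atoms.

Which bonds do you have to make and break here? C9-C6 forms, C7-C9 and C6-O1 break, and C7-O1 rises to a double bond. Now, what do you have on the left? A single molecule, an ester. Its carbonyl carbon, C6, bears a doubly bonded oxygen, the ester oxygen O1 and the carbon of an imine group, whose nitrogen carries one hydrogen. From O1 you walk to the methylene carbon C7 and on to the methylene carbon C9, and C9 carries a hydroxyl group. Where do the reacting atoms stand at the saddle point? C6, O1, C7 and C9 form a ring of four atoms there. And what do you get on the right? Two molecules. One is formaldehyde, with C7 as its carbon and O1 as its oxygen. The other is a ketone: C6 now bears C9 in place of O1, which gives you a hydroxymethyl group on the carbonyl carbon, next to the imine group.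

In this class one molecule passes through the saddle point; level, geometries and harmonic frequencies: B3LYP-D3(BJ)/def2-SVP; an ideal gas, 298.15 K, 1 atm; barriers count from the minimum at the reactant end of the path. To reach a free energy of activation the electronic barrier is corrected for zero-point energy, for thermal enthalpy and, through minus the temperature times its change, for entropy. This step's barrier is 93.6 kcal/mol in electronic energy and 89.8 kcal/mol in free energy: a correction of -3.8 kcal/mol. -2.6 kcal/mol is the median correction over 101 of the class's steps, and -4.7 kcal/mol to -1.3 kcal/mol holds four in five of them; the step told here lies inside that range. The rule to carry over: electronic barrier less 2.6 kcal/mol gives the barrier in free energy, within 2.1 kcal/mol for at least four in five counted steps. On this step the rule predicts 91.0 kcal/mol, the calculation finds 89.8 kcal/mol, 1.2 kcal/mol away, inside the margin.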